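`C[N:9]1[C:1](=[O:5])[C:7](=[O:4])[CH:8]=[C:3]1c1cccc([N+](=O)[O-])c1`

I start with the bonds: N9-C1 and C1-C7 have to break in `C[N:9]1[C:1](=[O:5])[C:7](=[O:4])[CH:8]=[C:3]1c1cccc([N+](=O)[O-])c1>>C/[N:9]=[C:3](\c1cccc([N+](=O)[O-])c1)[CH:8]=[C:7]=[O:4].[C-:1]#[O+:5]`. The step drawn here, read from left to right, is a loss of carbon monoxide from a pyrrole-2,3-dione to an imidoylketene. I read the ring next. It has five atoms: N9, C1, C7, C8 and C3. C1 carries O5 and sits between N9 and C7. C7 carries O4, C8 carries a hydrogen, C3 carries the nitrophenyl group and N9 carries the methyl group. So C1 leaves with O5 as carbon monoxide, and the ring opens. On the product side, N9-C3 rises to a double bond, C7-C8 rises to a double bond, C1-O5 rises to a triple bond and C8-C3 drops to a single bond.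

Now my questions. Does the path stop at an intermediate? How long are the two breaking bonds at the saddle point? How far has each come? I take the path itself now. The path runs in one stage. I measure the reactant: it has an N9-C1 distance of 1.40 Å at the reactant end of the path and a C1-C7 distance of 1.57 Å. The saddle point has lengths of 2.09 Å for N9-C1 and 2.28 Å for C1-C7 at the transition state.

To judge progress, I need bond orders. The charges are IAO charges and the bond orders are of Wiberg's kind, in the IAO basis, at B3LYP-D3(BJ)/def2-SVP. Here the bond order of N9-C1 at the transition state, 0.32, is larger than that of C1-C7, 0.24. N9-C1 stands at 73% of its change in bond order at the transition state, and C1-C7 stands at 73% of its change in bond order. I check the other ring bonds at that point and find N9-C3 with a bond order of 1.67, C7-C8 with a bond order of 1.51 and C8-C3 with a bond order of 1.15. What happens to the charge on the departing carbon? C1 holds 0.38 e on C1 at the reactant end of the path and 0.18 e on C1 at the transition state.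

Where does this point lie between reactant and product? The saddle point is late. I note a synchronicity of 1.00 at the transition state as well.

Now the height. The level is ωB97M-V/def2-TZVP//B3LYP-D3(BJ)/def2-SVP in the gas phase and the energies are given in free energy (harmonic, 1 M), unless something else is named; a barrier is counted from the reactant at its lowest located minimum. The climb comes out as a barrier of 37.9 kcal/mol in free energy (harmonic, 1 M) above the reactant at its lowest located minimum at ωB97M-V/def2-TZVP//B3LYP-D3(BJ)/def2-SVP in the gas phase. Where does the step end? For the end of the step, the calculation has a 15.0 kcal/mol reaction energy in free energy (harmonic, 1 M) between the separate, relaxed molecules of the two sides at ωB97M-V/def2-TZVP//B3LYP-D3(BJ)/def2-SVP in the gas phase.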